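What changes in this step, atom by atom, and what margin do I keep for a further step of its class?

Take the drawing in order, `COC(=O)C[N+:6](=[CH2:8])[O-:4].N#C[C:2]#[C:7]C#N>>COC(=O)C[N:6]1[CH2:8][C:2](C#N)=[C:7](C#N)[O:4]1`: C8 is a methylene end with two hydrogens and no other substituent, bonded to N6, and N6 also carries a methylene group that bears the methyl ester. The step drawn here, read from left to right, is a 1,3-dipolar cycloaddition of a nitrone to an alkyne.

On the left, the first molecule, `[CH2:8]=[N+:6]([O-:4])CC(=O)OC`, is neutral overall, with a formal positive charge on N6 and a formal negative charge on O4. N6 is double-bonded to C8, and O4 is bonded to N6 alone. The second molecule, `N#C[C:2]#[C:7]C#N`, is dicyanoacetylene: C2 and C7 are joined by a triple bond, and each of them carries one cyano group.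

On the right stands a single molecule, `COC(=O)C[N:6]1[CH2:8][C:2](C#N)=[C:7](C#N)[O:4]1`, with a five-membered ring of N6, C8, C2, C7 and O4. Two bonds form: C8-C2 and O4-C7. C8-N6 drops to a single bond, and C2-C7 is a double bond on the product side. No atom leaves, and no drawn bond is gone altogether. The product carries no formal charges. C2 is bonded to C8 and a cyano group, and C7 to O4 and a cyano group.

The geometries come from B3LYP-D3(BJ)/def2-SVP and stay the same at both levels; each reaction energy is taken between the separate, relaxed molecules of the two sides; electronic energies in the gas phase are used throughout. The reaction energy of this step is -53.4 kcal/mol at M06-2X/def2-TZVP, -56.6 kcal/mol at ωB97M-V/def2-TZVP: the reaction energy shifts by -3.2 kcal/mol. Within the class, over 416 counted steps, the shift has a median of -2.8 kcal/mol, eight of ten from -3.7 kcal/mol to -1.9 kcal/mol; among those counted, this step lies inside that span. Given a further step of the class, the estimate of the reaction energy at ωB97M-V/def2-TZVP is the value at M06-2X/def2-TZVP less 2.8 kcal/mol, with a margin of 0.9 kcal/mol, that span's farthest reach from its median; what the margin covers is the shift's spread among the counted steps, not the error of either level. Applied to this step, the rule turns -53.4 kcal/mol into -56.2 kcal/mol (less 2.8 kcal/mol); the calculation at ωB97M-V/def2-TZVP has -56.6 kcal/mol, 0.4 kcal/mol away, inside the margin.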